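Student: What has to happen to the atoms in `C/[N:4]=[CH:8]/[C:7](C#N)=[C:1](C)[CH3:2]>>C[NH:4]/[CH:8]=[C:7](/C#N)[C:1](C)=[CH2:2]`, and what can be said of its barrier?

Tutor: The bond H2-N4 has to be made and the bond H2-C2 has to be broken. The step drawn here, read from left to right, is a [1,5] sigmatropic shift of hydrogen from a methyl group, cis to the imine carbon and facing the lone pair of nitrogen, to the nitrogen of a 1-azadiene, giving a dienamine. In the reactant, N4 bears a methyl group and a double bond to C8. C8 carries one hydrogen and is joined to C7, which bears the cyano group and a double bond to C1. C1 carries two methyl groups; C2 is the carbon of one of them, and H2 is one of its three hydrogens. In the product, N4 bears the former H2, its methyl group and C8. C8-N4 drops to a single bond, C7-C8 rises to a double bond, C1-C7 drops to a single bond, and C2-C1 rises to a double bond. C2 is now a methylene end. On geometries from B3LYP-D3(BJ)/def2-SVP throughout: electronic energies in the gas phase, with barriers from the reactant at its lowest located minimum. This step's barrier is 23.6 kcal/mol at B3LYP/def2-SVP and 23.3 kcal/mol at B3LYP-D3(BJ)/def2-SVP: it moves by -0.3 kcal/mol. Computed alike, 193 steps of its class show a median move of -0.7 kcal/mol; the middle eight tenths reach from -1.4 kcal/mol to -0.4 kcal/mol: this step lies over the upper end of that span. The barrier at B3LYP/def2-SVP with the class's median added came within 0.7 kcal/mol of the barrier at B3LYP-D3(BJ)/def2-SVP in eight of ten or more of these steps: allow for as much on a next step of the class. Left as they are, this step's two barriers are 0.3 kcal/mol apart; the class's median added gives a sum of 22.9 kcal/mol, 0.4 kcal/mol away: within the allowance; here the barrier at B3LYP/def2-SVP taken as it is lies nearer than the sum; the allowance is the longer of the span's two sides from the median, so a step beyond the end nearer the median can still lie within the allowance. The 193 steps counted include this step.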